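One bond has to be made and one broken in the reaction as drawn, `COc1cccc([C@H:4]([CH:9]=[CH2:3])[O:1][C:8](C(Cl)(Cl)Cl)=[NH:2])c1>>COc1cccc(/[CH:4]=[CH:9]\[CH2:3][NH:2][C:8](C(Cl)(Cl)Cl)=[O:1])c1`: N2-C3 forms and O1-C4 breaks. The step drawn here, read from left to right, is a [3,3]-sigmatropic rearrangement of an allylic imidate to an amide (the Overman type). The reactant is the trichloroacetimidate of a secondary allylic alcohol. Its C4 is a stereocentre and bears one hydrogen, a benzene ring, O1 and a vinyl group made up of C9 and the terminal C3. The benzene ring carries a methoxy group meta to C4. O1 links C4 to C8, and C8 bears the trichloromethyl group and a double bond to N2, which carries one hydrogen. Six atoms make up the reacting chain: N2, C8, O1, C4, C9 and C3, with a double bond at each end and O1-C4 in the middle. The two ends of this chain, N2 and C3, are the atoms that become joined. C8-O1 rises to a double bond, and C4-C9 rises to a double bond. N2-C8 drops to a single bond, and C9-C3 drops to a single bond. At the transition state the reacting atoms form a ring of six atoms, a chair. The product is a trichloroacetamide: C8 is now a carbonyl carbon, N2 links it to the methylene carbon C3, and the new double bond between C4 and C9 has the benzene ring and C3 on the same side as drawn. C4 is no longer a stereocentre. On geometries from B3LYP-D3(BJ)/def2-SVP throughout: electronic energies in the gas phase, with barriers from the reactant at its lowest located minimum. The barrier of this step: 37.5 kcal/mol at M06-2X/def2-TZVP; 36.4 kcal/mol at ωB97M-V/def2-TZVP; the move, -1.1 kcal/mol. The 122 steps of its class computed alike show -2.0 kcal/mol in the median for that change, eight of ten between -3.0 kcal/mol and -1.3 kcal/mol: this step lies over the upper end of that span. What to allow for on a next step of this class computed alike: 1.0 kcal/mol around the barrier at M06-2X/def2-TZVP with the class's median added, as in eight of ten or more of these steps. On this step itself 37.5 kcal/mol with the median added gives 35.5 kcal/mol, 0.9 kcal/mol from the 36.4 kcal/mol at ωB97M-V/def2-TZVP: within that allowance; that allowance is the span's longer side: a step can lie beyond the nearer end of the span and within the allowance; taken as it is, the barrier at M06-2X/def2-TZVP misses that at ωB97M-V/def2-TZVP by 1.1 kcal/mol; this step is one of the 122 steps counted.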